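`O=[C:1]=[CH:7]Cl.C1COC(C[CH:2]=[O:5])O1>>O=[C:1]1[C@@H:7](Cl)[C@H:2](CC2OCCO2)[O:5]1`

`O=[C:1]=[CH:7]F.C1COC(C[CH:2]=[O:5])O1>>O=[C:1]1[C@H:7](F)[C@@H:2](CC2OCCO2)[O:5]1`

The two reactions drawn here belong to one class: read from left to right, each is a [2+2] cycloaddition of a ketene with a carbonyl compound to a beta-lactone.

Same in both reactions: the aldehyde partner. Its carbonyl carbon C2 is double-bonded to O5 and carries one hydrogen plus a methylene, and that methylene links it to a five-membered ring with two oxygens, a dioxolane. The dioxolane ring stays untouched throughout. The other partner is a ketene: C1 is the central carbon, bonded to its own oxygen and double-bonded to C7, and C7 carries one hydrogen and a halogen. Two bonds form in each reaction, C7-C2 and C1-O5, and no bond is drawn as breaking outright. C7-C1 drops to a single bond. C2-O5 drops to a single bond too. One group differs: chlorine on C7 in the chloro member, fluorine on C7 in the fluoro member. That group sits directly on a reacting atom, one that takes on a new bond. Each product has a four-membered ring made of C1, C7, C2 and O5. C1 holds its oxygen outside the ring, C7 holds hydrogen and the halogen, and C2 holds hydrogen and the methylene with the dioxolane. C7 and C2 are stereocentres, each drawn with a defined configuration.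

No lower barrier is named where the two lie within 1.0 kcal/mol; every barrier below is computed at B3LYP-D3(BJ)/def2-SVP in the gas phase; the zero of both barriers is the separated molecules; the geometries come from B3LYP-D3(BJ)/def2-SVP for both kinds of energy, the harmonic frequencies from the same level; for the free energies every molecule counts as an ideal gas at 1 atm and 298.15 K; at the saddle point the two molecules move as one: of two molecules' translation and rotation only one molecule's is left, and the free energy counts that loss where the electronic energy does not.

In electronic energy the calculation gives 9.9 kcal/mol for the chloro member and 4.4 kcal/mol for the fluoro member; the fluoro member's is the lower by 5.5 kcal/mol.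

The barriers in free energy are 24.3 kcal/mol for the chloro member and 19.2 kcal/mol for the fluoro member; between the two lies a gap of 5.1 kcal/mol, the fluoro member being the lower.

The chloro member's barrier moves by +14.4 kcal/mol from electronic energy to free energy, the fluoro member's by +14.8 kcal/mol; taken as the fluoro member's barrier less the chloro member's, the gap is -5.5 kcal/mol in electronic energy and -5.1 kcal/mol in free energy, a move of 0.4 kcal/mol.

With 461 pairs of 357 reactions of this class counted, a barrier's move has a median size of 14.1 kcal/mol, a gap's move one of 0.3 kcal/mol, and eight of ten gaps move by no more than 0.8 kcal/mol; where the gap is called in electronic energy, in 338 pairs, the order holds in free energy in 325, turns in none and is too close to call in 13; this pair is among those counted.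

As for a further pair of this class, the gap in electronic energy stands for the gap in free energy, give or take 0.8 kcal/mol in eight cases of ten; the barriers themselves move at least twice as far: 14.1 kcal/mol in the median against 0.3 kcal/mol; how true the harmonic treatment is lies outside these numbers.

For this pair the gap's move is 0.4 kcal/mol: within the 0.8 kcal/mol that covers eight cases of ten; and the order stands: the lower barrier is the fluoro member's in electronic energy and in free energy.

How often such an estimate holds was counted on some computed cases of the class; for further cases it may hold less often.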